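In `CC[N-:4]/[N+:6](C)=[N:5]/C.CO[CH:3]=[CH2:2]>>CC[N:4]1[N:6](C)[N:5](C)[C@@H:3](OC)[CH2:2]1`, the bonds to be made are N5-C3 and N4-C2. As drawn, from left to right, this step is a 1,3-dipolar cycloaddition of an azimine to an alkene. Partner A is `CC[N-:4]/[N+:6](C)=[N:5]/C`, which bears N4, N5 and N6, and partner B is `[CH2:2]=[CH:3]OC`, which bears C2 and C3. The drawn double bonds N5-N6 and C3-C2 each drop to a single bond, and the product holds a ring of five atoms: N4, N6, N5, C3 and C2. N4 carries an ethyl group, N5 and N6 a methyl group each, C3 a methoxy group, and C2 is a methylene end.

A sceptic has three things to ask of this drawing: how long are the new bonds at the saddle point, how far has each come, and does the path run in one stretch? The reacting atoms form a ring of five atoms there, and the shape is exo. The optimised structure has 2.16 Å for N5-C3 and 2.09 Å for N4-C2 at the transition state. Against those stand N5-C3 measuring 1.45 Å at the product end of the path and N4-C2 measuring 1.47 Å.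

What do the bond orders say? By bond order is meant the Wiberg bond order in the IAO basis, by charge the IAO charge, at B3LYP-D3(BJ)/def2-SVP. N5-C3 has covered 37% of the way to its product bond order at the transition state, and N4-C2 has covered 43% of the way to its product bond order. The old links have to be checked as well: the calculation has N5-N6 with a bond order of 1.22, C3-C2 with a bond order of 1.44 and N4-N6 with a bond order of 1.28. Where does that place the saddle point? The transition state is central, and the path has a single stage. Which partner gives electrons? Partner B has given up 0.04 e of charge at the transition state, and partner A has taken up 0.04 e of charge at the transition state.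

Only now does the height of the climb come up. The setting, unless another is named: electronic energy, ωB97M-V/def2-TZVP//B3LYP-D3(BJ)/def2-SVP, the gas phase, with a barrier measured from the separated molecules. The calculation then gives a 21.3 kcal/mol barrier above the separated molecules, in electronic energy at ωB97M-V/def2-TZVP//B3LYP-D3(BJ)/def2-SVP in the gas phase. What does bending each partner into shape cost? The electronic distortion energy of partner A at B3LYP-D3(BJ)/def2-SVP in the gas phase, 20.6 kcal/mol, is larger than that of partner B, 12.6 kcal/mol. Against that cost stands an electronic interaction energy of -16.9 kcal/mol between the two distorted partners at the transition state at B3LYP-D3(BJ)/def2-SVP in the gas phase. Where does the step end? The step closes with a reaction energy of -33.1 kcal/mol between the separate, relaxed molecules of the two sides, in electronic energy at ωB97M-V/def2-TZVP//B3LYP-D3(BJ)/def2-SVP in the gas phase.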